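The bonds to be made and broken stand in `COC(OC)[CH2:5][CH2:1][N+:3](C)(C)[CH2-:7]>>C[N:3](C)[CH3:7].COC(OC)[CH:5]=[CH2:1]`: H5-C7 forms, H5-C5 breaks and C1-N3 breaks. The step drawn here, read from left to right, is an alpha',beta elimination of a free ammonium ylide over five centres, the ylide carbon taking the beta hydrogen, giving an alkene and a tertiary amine. The reactant is `[CH2-:7][N+:3](C)(C)[CH2:1][CH2:5]C(OC)OC`. N3 carries the formal positive charge and bears two methyl groups, the methylene carbon C7 and the methylene carbon C1. C7 carries the formal negative charge, with two hydrogens and N3 as its neighbours. C1 is joined to C5, another methylene carbon, and H5 is one of the two hydrogens on C5. The remaining neighbour of C5 is a carbon that bears two methoxy groups and one hydrogen. Two molecules come out of the step. One is the neutral tertiary amine `C[N:3](C)[CH3:7]`, in which N3 has three methyl groups, C7 now being a methyl carbon that holds the former H5. The other is the alkene `[CH2:1]=[CH:5]C(OC)OC`, in which C5-C1 rises to a double bond and C1 ends as a terminal methylene carbon. On geometries from B3LYP-D3(BJ)/def2-SVP throughout: electronic energies in the gas phase, with barriers from the reactant at its lowest located minimum. This step's barrier reads 4.9 kcal/mol at B3LYP/def2-SVP and 4.7 kcal/mol at B3LYP-D3(BJ)/def2-SVP, a move by -0.2 kcal/mol. The moves of 35 steps computed alike in its class have the median 0.0 kcal/mol; the middle eight tenths reach from -0.2 kcal/mol to +0.6 kcal/mol: this step lies at the lower edge of that span. Little comes from the class's median move, 0.0 kcal/mol, so look to the allowance; for a next step computed alike expect the barrier at B3LYP-D3(BJ)/def2-SVP within 0.6 kcal/mol of its barrier at B3LYP/def2-SVP plus the class's median: for eight of ten or more of the counted steps the allowance was enough. The bare distance between this step's two barriers is 0.2 kcal/mol; once the median is added the distance is 0.2 kcal/mol (the sum: 4.9 kcal/mol): within the allowance. The 35 steps counted include this step.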